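`CN(C)[C:2]([O:3][C@@H:1](C(F)F)[CH:6]=[CH2:9])=[CH2:5]`

Six atoms carry all the change in this step: C1, O3, C2, C5, C9 and C6. In the reactant `CN(C)[C:2]([O:3][C@@H:1](C(F)F)[CH:6]=[CH2:9])=[CH2:5]` they make an open chain. C5 is a methylene end doubly bonded to C2, which also bears the dimethylamino group. O3 links C2 to C1, the carbon with the difluoromethyl group. C1 is joined to C6, and C6 is doubly bonded to the other methylene end, C9.

Which bonds must change to reach `CN(C)[C:2](=[O:3])[CH2:5][CH2:9]/[CH:6]=[CH:1]\C(F)F`? C5-C9 forms, and O3-C1 breaks. C2-O3 rises to a double bond and C1-C6 rises to a double bond. C5-C2 drops to a single bond, and C6-C9 drops to a single bond. The chain ends C5 and C9 meet, so at the saddle point the reacting atoms form a ring of six atoms, and the calculation finds it in the boat shape. The product is an open-chain amide with a new alkene between C6 and C1.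

Where were the geometries found? The saddle point and the minima on both sides were optimised at B3LYP-D3(BJ)/def2-SVP in the gas phase, and every other level named below is a single point on those geometries. One convention applies to the energies: what follows is electronic energy at B3LYP-D3(BJ)/def2-SVP in the gas phase wherever nothing else is named, with each barrier counted from the reactant at its lowest located minimum.

How high is the saddle point, and where does the product lie? At the geometry's own level the calculation gives a barrier in electronic energy above the reactant at its lowest located minimum at B3LYP-D3(BJ)/def2-SVP in the gas phase that comes to 23.2 kcal/mol. For the step as a whole it yields a reaction energy in electronic energy between the separate, relaxed molecules of the two sides at B3LYP-D3(BJ)/def2-SVP in the gas phase that comes to -34.3 kcal/mol.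

What does a change of basis set alone do to the number? The single points have a barrier in electronic energy above the reactant at its lowest located minimum at B3LYP-D3(BJ)/6-31G(d)//B3LYP-D3(BJ)/def2-SVP in the gas phase that comes to 22.6 kcal/mol. Against the starting level, going from B3LYP-D3(BJ)/def2-SVP to B3LYP-D3(BJ)/6-31G(d)//B3LYP-D3(BJ)/def2-SVP, in electronic energy in the gas phase, moves the barrier, counted from the reactant at its lowest located minimum, by 0.6 kcal/mol, which counts as about the same.

And with the dispersion term left off in that basis set? Here the computed value is a barrier in electronic energy above the reactant at its lowest located minimum at B3LYP/6-31G(d)//B3LYP-D3(BJ)/def2-SVP in the gas phase that comes to 25.1 kcal/mol. Set beside the geometry's own level, going from B3LYP-D3(BJ)/def2-SVP to B3LYP/6-31G(d)//B3LYP-D3(BJ)/def2-SVP, in electronic energy in the gas phase, raises the barrier, counted from the reactant at its lowest located minimum, by 1.9 kcal/mol.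

What of the two remaining levels, each with another functional and another basis set? One of them returns a barrier in electronic energy above the reactant at its lowest located minimum at ωB97X-D/def2-TZVP//B3LYP-D3(BJ)/def2-SVP in the gas phase that comes to 27.9 kcal/mol. For this level, going from B3LYP-D3(BJ)/def2-SVP to ωB97X-D/def2-TZVP//B3LYP-D3(BJ)/def2-SVP, in electronic energy in the gas phase, raises the barrier, counted from the reactant at its lowest located minimum, by 4.7 kcal/mol. The other comes out with a barrier in electronic energy above the reactant at its lowest located minimum at M06-2X/6-311+G(d,p)//B3LYP-D3(BJ)/def2-SVP in the gas phase that comes to 28.8 kcal/mol. In this case, going from B3LYP-D3(BJ)/def2-SVP to M06-2X/6-311+G(d,p)//B3LYP-D3(BJ)/def2-SVP, in electronic energy in the gas phase, raises the barrier, counted from the reactant at its lowest located minimum, by 5.6 kcal/mol.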